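`O=[C:8]([N:1]=[N+:5]=[N-:3])[CH2:6]CCc1ccccc1`

As drawn, the carbonyl carbon C8 carries three groups: the oxygen, the azide nitrogen N1 and the methylene carbon C6, which opens a chain of three methylene groups ending in a phenyl ring. N1 is joined to N5, which bears a formal positive charge, and N5 is joined to the terminal N3, which bears a formal negative charge. The step runs as `O=[C:8]([N:1]=[N+:5]=[N-:3])[CH2:6]CCc1ccccc1>>[N:3]#[N:5].O=[C:8]=[N:1][CH2:6]CCc1ccccc1`. As drawn, from left to right, this step is a Curtius rearrangement. On the right, C6 stands on N1 and the carbonyl carbon keeps its oxygen: C6-N1 forms, and C6-C8 breaks. N1-N5 breaks as well, and N3 leaves with N5 as dinitrogen. C8-N1 rises to a double bond, and N5-N3 is drawn as a triple bond on the right. What does it cost to reach the saddle point between these two sides? How far does that number differ from level to level, and how far apart do the two sides lie?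

The saddle point and the minima on both sides were optimised at B3LYP-D3(BJ)/def2-SVP, and every other level named here is a single point on those geometries. For the energies, what follows is electronic energy at B3LYP-D3(BJ)/def2-SVP in the gas phase wherever nothing else is named, with each barrier counted from the reactant at its lowest located minimum. The geometry's own level gives the step a barrier of 36.3 kcal/mol in electronic energy above the reactant at its lowest located minimum at B3LYP-D3(BJ)/def2-SVP in the gas phase. A change of basis set alone yields a barrier of 30.7 kcal/mol in electronic energy above the reactant at its lowest located minimum at B3LYP-D3(BJ)/def2-TZVP//B3LYP-D3(BJ)/def2-SVP in the gas phase. The next level changes functional and basis set at once and arrives at a barrier of 33.1 kcal/mol in electronic energy above the reactant at its lowest located minimum at M06-2X/6-31G(d)//B3LYP-D3(BJ)/def2-SVP in the gas phase. With the basis set changed once again, the calculation reaches a barrier of 31.9 kcal/mol in electronic energy above the reactant at its lowest located minimum at M06-2X/def2-TZVP//B3LYP-D3(BJ)/def2-SVP in the gas phase. Two further functionals remain, on that same basis set: one gives a barrier of 33.2 kcal/mol in electronic energy above the reactant at its lowest located minimum at ωB97X-D/def2-TZVP//B3LYP-D3(BJ)/def2-SVP in the gas phase, the other a barrier of 28.0 kcal/mol in electronic energy above the reactant at its lowest located minimum at ωB97M-V/def2-TZVP//B3LYP-D3(BJ)/def2-SVP in the gas phase.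

Beyond the saddle point stand dinitrogen and the isocyanate, and the geometry's own level assigns them a reaction energy of -43.3 kcal/mol in electronic energy between the separate, relaxed molecules of the two sides at B3LYP-D3(BJ)/def2-SVP in the gas phase. The change of basis set alone brings a reaction energy of -48.6 kcal/mol in electronic energy between the separate, relaxed molecules of the two sides at B3LYP-D3(BJ)/def2-TZVP//B3LYP-D3(BJ)/def2-SVP in the gas phase. The following pair of levels gives a reaction energy of -49.3 kcal/mol in electronic energy between the separate, relaxed molecules of the two sides at M06-2X/6-31G(d)//B3LYP-D3(BJ)/def2-SVP in the gas phase and a reaction energy of -53.0 kcal/mol in electronic energy between the separate, relaxed molecules of the two sides at M06-2X/def2-TZVP//B3LYP-D3(BJ)/def2-SVP in the gas phase. The final pair gives a reaction energy of -50.6 kcal/mol in electronic energy between the separate, relaxed molecules of the two sides at ωB97X-D/def2-TZVP//B3LYP-D3(BJ)/def2-SVP in the gas phase and a reaction energy of -52.6 kcal/mol in electronic energy between the separate, relaxed molecules of the two sides at ωB97M-V/def2-TZVP//B3LYP-D3(BJ)/def2-SVP in the gas phase.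

Now each barrier against the geometry's own level, in the same sequence. For the change of basis set alone, going from B3LYP-D3(BJ)/def2-SVP to B3LYP-D3(BJ)/def2-TZVP//B3LYP-D3(BJ)/def2-SVP, in electronic energy in the gas phase, lowers the barrier, counted from the reactant at its lowest located minimum, by 5.6 kcal/mol. For the next level, going from B3LYP-D3(BJ)/def2-SVP to M06-2X/6-31G(d)//B3LYP-D3(BJ)/def2-SVP, in electronic energy in the gas phase, lowers the barrier, counted from the reactant at its lowest located minimum, by 3.2 kcal/mol. With the basis set changed again, going from B3LYP-D3(BJ)/def2-SVP to M06-2X/def2-TZVP//B3LYP-D3(BJ)/def2-SVP, in electronic energy in the gas phase, lowers the barrier, counted from the reactant at its lowest located minimum, by 4.4 kcal/mol. In the final pair, going from B3LYP-D3(BJ)/def2-SVP to ωB97X-D/def2-TZVP//B3LYP-D3(BJ)/def2-SVP, in electronic energy in the gas phase, lowers the barrier, counted from the reactant at its lowest located minimum, by 3.1 kcal/mol, and going from B3LYP-D3(BJ)/def2-SVP to ωB97M-V/def2-TZVP//B3LYP-D3(BJ)/def2-SVP, in electronic energy in the gas phase, lowers the barrier, counted from the reactant at its lowest located minimum, by 8.4 kcal/mol.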